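`Fc1ccccc1[C:5]#[N+:8][S-:3].CO[C:4]#[C:1]C`

Notes to self: one saddle point, several numbers called the barrier. Start with the drawing. C5 carries a phenyl ring with a fluorine on the ring carbon next to the attachment point, and it is triple-bonded to N8, which has the formal plus charge. S3 is bonded to N8 and has the formal minus charge. On the alkyne, C4 carries a methoxy group through its oxygen and C1 carries a methyl group. The step as drawn is `Fc1ccccc1[C:5]#[N+:8][S-:3].CO[C:4]#[C:1]C>>CO[c:4]1[c:5](-c2ccccc2F)[n:8][s:3][c:1]1C`.

As drawn, from left to right, this step is a 1,3-dipolar cycloaddition of a nitrile sulfide to an alkyne.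

Two bonds form, C5-C4 and S3-C1. The methoxy-bearing carbon becomes joined to the aryl-bearing carbon, and the methyl-bearing carbon becomes joined to sulfur. The product has a five-membered ring.

Three things are open. How high is the climb to the saddle point? How much does that number move when the level changes and the geometries stay put? Where does the step end?

For the energies, one convention from here on: unless something else is named, an energy here is an electronic energy at ωB97M-V/def2-TZVP on geometries from B3LYP-D3(BJ)/def2-SVP in the gas phase, and a barrier is counted from the separated molecules. With that settled, the climb comes out as a 13.4 kcal/mol barrier in electronic energy above the separated molecules at ωB97M-V/def2-TZVP//B3LYP-D3(BJ)/def2-SVP in the gas phase.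

Now the other levels, all on the same structures, with only the energy evaluation swapped. On the geometries optimised at B3LYP-D3(BJ)/def2-SVP, the saddle point's and those of the minima on both sides, the barrier in electronic energy above the separated molecules in the gas phase comes to 9.6 kcal/mol at B3LYP-D3(BJ)/def2-SVP, 16.0 kcal/mol at M06-2X/def2-TZVP, 15.6 kcal/mol at ωB97X-D/6-311+G(d,p), 16.6 kcal/mol at ωB97X-D/def2-TZVP and 13.4 kcal/mol at ωB97M-V/def2-TZVP. Three of these can also be set against the level that produced the geometries. First, in electronic energy in the gas phase, the change from B3LYP-D3(BJ)/def2-SVP to M06-2X/def2-TZVP//B3LYP-D3(BJ)/def2-SVP raises the barrier, counted from the separated molecules, by 6.4 kcal/mol. Second, in electronic energy in the gas phase, the change from B3LYP-D3(BJ)/def2-SVP to ωB97X-D/6-311+G(d,p)//B3LYP-D3(BJ)/def2-SVP raises the barrier, counted from the separated molecules, by 6.0 kcal/mol. Third, in electronic energy in the gas phase, the change from B3LYP-D3(BJ)/def2-SVP to ωB97X-D/def2-TZVP//B3LYP-D3(BJ)/def2-SVP raises the barrier, counted from the separated molecules, by 7.0 kcal/mol.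

Now the end of the path, at two levels. The step has a reaction energy of -73.0 kcal/mol in electronic energy between the minima at the two ends of the path at B3LYP-D3(BJ)/def2-SVP in the gas phase. The path has a reaction energy of -83.2 kcal/mol in electronic energy between the minima at the two ends of the path at ωB97M-V/def2-TZVP//B3LYP-D3(BJ)/def2-SVP in the gas phase.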